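In `C/[N+:6]([CH2-:10])=[CH:9]/[C:1](C)=[O:2].C[C:3]#[CH:4]>>C[N:6]1[CH2:10][CH:4]=[C:3](C)[C@H:9]1[C:1](C)=[O:2]`, two bonds have to be made, C9-C3 and C10-C4, while C3-C4 drops to a double bond from the triple bond of the alkyne. The step drawn here, read from left to right, is a 1,3-dipolar cycloaddition of an azomethine ylide to an alkyne.

The ylide is the three-atom partner, with C9, N6 and C10 in a row. N6 bears a methyl group and a formal positive charge, and it is joined by a double bond to C9. C10 is a methylene end with a formal negative charge. C9 carries one hydrogen and an acetyl group, in which C1 bears O2 and a methyl group. The other molecule is propyne: C3 is the internal alkyne carbon and bears a methyl group, and C4 is the terminal carbon and bears a hydrogen. The pairing as drawn ties the acetyl-bearing carbon to the methyl-bearing alkyne carbon, and the methylene end to the terminal alkyne carbon. New in the product is a five-membered ring of N6, C10, C4, C3 and C9. N6 is now a neutral amine nitrogen with three single bonds, C10 is a neutral ring methylene, and C9 is a stereocentre.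

One level throughout, B3LYP-D3(BJ)/def2-SVP, geometries and harmonic frequencies included; 298.15 K, ideal gases at 1 atm each; in this class two molecules meet at the saddle point; each barrier is taken from the separated molecules. A free energy of activation holds more than the electronic barrier: the changes in zero-point energy and thermal enthalpy, and the entropy change times minus the temperature. This step's barrier: 4.4 kcal/mol in electronic energy, 17.1 kcal/mol in free energy; the correction is +12.7 kcal/mol. Two molecules become one unit at the saddle point, so free motion turns into vibration: the entropy term alone comes to +12.1 kcal/mol. 56 steps counted for the class: a median correction of +12.9 kcal/mol, four in five between +12.0 kcal/mol and +14.0 kcal/mol; this step's correction lies inside that range. A margin of 1.1 kcal/mol around the electronic barrier plus 12.9 kcal/mol took in at least four in five of these steps: keep it for a further step. Applied here the rule yields 17.3 kcal/mol, the calculation 17.1 kcal/mol; that leaves 0.2 kcal/mol, which is inside the margin.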